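Which bonds have to be made and broken in `Fc1cc(F)cc([C:8](/[CH:1]=[CH:5]\[CH:3]=[CH2:4])=[CH2:2])c1>>Fc1cc(F)cc([C:8]2=[CH:1][CH:5]=[CH:3][CH2:4][CH2:2]2)c1`? One bond is made: C4-C2 forms, and it joins the two methylene ends of a chain of six carbon atoms. No bond breaks. The other five changes are changes of order along that chain. C1-C8 rises to a double bond. C3-C5 rises to a double bond. C4-C3, C5-C1 and C8-C2 each drop to a single bond.

As drawn, from left to right, this step is a 6 pi electrocyclic ring closure.

What is the reactant? It is an open-chain triene, and its six chain atoms run C2, C8, C1, C5, C3, C4. The double bonds of the chain lie at C8-C2, C5-C1 and C4-C3, and the single bonds between them lie at C1-C8 and C3-C5. The central double bond, C5-C1, is drawn cis: C8 and C3 stand on the same side of it. The chain has a branch at C8 alone.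

What is the product? It is a cyclohexadiene, a ring of six carbon atoms, all of them from the chain. Its two double bonds lie in a row at C1-C8 and C3-C5, joined by the single bond C5-C1. The remaining part of the ring is the saturated stretch C3, C4, C2, C8, and C4 and C2 are its two methylene groups.

What do the reacting atoms carry? C2 and C4 each bear two hydrogen atoms on both sides of the reaction, and no other group. C1, C5 and C3 each bear one hydrogen atom. No hydrogen moves in this step. C8 bears no hydrogen: it carries the one substituent of the chain, a phenyl ring with two fluorine atoms, both meta to the bond that links the ring to C8.

Where does that substituent stand relative to the new bond? C8 is bonded directly to C2, one of the two atoms of C4-C2, while the atom next to C4, which is C3, bears only hydrogen. The two ends of the new bond therefore differ in their neighbours as drawn. The fluorine atoms sit on ring carbons of the phenyl group, and no bond of that group is among those that change.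

A bond's progress is the share made of its change in Wiberg bond order from end to end of the path; the energies, electronic, in the gas phase, at B3LYP-D3(BJ)/def2-SVP, count from the minimum at the reactant end of the path.

18.6 kcal/mol up to the saddle point, -27.2 kcal/mol from end to end of the path.

At the saddle point C4-C2 measures 2.27 Å (bond order 0.42).

At the saddle point the forming bond has come 41% of its way; its class, 174 steps computed alike, has a median of 40%, with eight of ten from 37% to 41%: this step lies at the upper edge of that span, within a point of its end.

Cut in two at their median reaction energy, -22.7 kcal/mol, these steps part so: the more downhill half has its saddle points at a median of 41%, the other half at 39%: 2 points apart, the more downhill half the further along, but step by step the tie is weak (a correlation of -0.45 between reaction energy and progress; short of -0.50): in this class the two halves do not part clearly; this step is of the more downhill half.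

The 87 classes computed alike, cut in three by their median reaction energies: in the most downhill third (-107.9 kcal/mol to -31.5 kcal/mol) the classes' saddle points lie at a median of 27%, in the middle third at 39%, in the third at the uphill end (-9.5 kcal/mol to +39.7 kcal/mol) at 51%; this step's class, at -22.7 kcal/mol, is of the middle third; for related steps textbooks know this direction, the more downhill the earlier the saddle point, as the Hammond postulate; inside this step's own class, as said, the halves do not show it.

Eight of ten or more of the steps of this step's class keep within 3 points of its median; allow for as much on a next step of the class.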